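`C[C:4]#[N+:5][CH-:9][C:6](C(F)F)=[C:7](C)[CH3:10]`

Two bonds are at stake, one made and one broken: H10-C4 forms and H10-C10 breaks, in `C[C:4]#[N+:5][CH-:9][C:6](C(F)F)=[C:7](C)[CH3:10]>>C/[CH:4]=[N:5]/[CH:9]=[C:6](/C(F)F)[C:7](C)=[CH2:10]`. Take nothing on trust and read the atoms off the drawing. C4 carries a methyl group and a triple bond to N5, and N5 bears the formal positive charge. N5 is joined to C9, a carbon with one hydrogen and the formal negative charge. C9 is joined to C6, which bears the difluoromethyl group and a double bond to C7. C7 carries a plain methyl group and C10, the methyl carbon that bears H10. Trace the chain for yourself: C10, C7, C6, C9, N5, C4. On the right of the arrow, C4 bears the former H10 and a double bond to N5, and both formal charges are gone. The drawing asks for more than the hydrogen's move: C10-C7 rises to a double bond, C7-C6 drops to a single bond and C6-C9 rises to a double bond. The step drawn here, read from left to right, is a [1,6] shift of hydrogen from a methyl group, cis to the dipole on the far carbon of the vinyl group, to the nitrile carbon of a C-vinyl nitrile ylide, giving a 2-azatriene.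

Any figure needs its terms stated. For the energies, unless the sentence names something else, read every energy as electronic energy at B3LYP-D3(BJ)/def2-SVP in the gas phase and every barrier as measured from the minimum at the reactant end of the path. For the bonds, the charges are IAO charges and the bond orders are of Wiberg's kind, in the IAO basis. Along the path the bonds change in one stage.

Start with H10. What are its distances to C4 and C10 near the start of the stretch? 2% of the way along the stretch of the path in which the bonds change, the electronic energy at B3LYP-D3(BJ)/def2-SVP in the gas phase lies 3.8 kcal/mol above the minimum at the reactant end of the path; H10-C4 measures 2.09 Å (bond order 0.06), H10-C10 measures 1.12 Å (0.89).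

Now the saddle point, taken one doubt at a time. Where does the transition state lie? The transition state is reached at 58% of the stretch of the path in which the bonds change. Which end of the path does it stand nearer, going by the bonds? Judged by how far the bond changes have come, the transition state is early. And what does the crossing cost? The calculation puts the cost at an 8.9 kcal/mol barrier above the minimum at the reactant end of the path, in electronic energy at B3LYP-D3(BJ)/def2-SVP in the gas phase. Beside it stands a 12.0 kcal/mol barrier above the minimum at the reactant end of the path, in electronic energy at ωB97M-V/def2-TZVP//B3LYP-D3(BJ)/def2-SVP in the gas phase.

Then look again at H10 on the other side of the saddle point. What do H10-C4 and H10-C10 amount to there? 98% of the way along the stretch of the path in which the bonds change, the electronic energy at B3LYP-D3(BJ)/def2-SVP in the gas phase lies 7.3 kcal/mol below the minimum at the reactant end of the path; H10-C4 measures 1.10 Å (bond order 0.87), H10-C10 measures 2.00 Å (0.05). Still, at 98% of that stretch the path is not yet at its end: the energy there lies 13.7 kcal/mol above the minimum at the product end of the path. The calculation gives a -21.0 kcal/mol reaction energy between the minima at the two ends of the path, in electronic energy at B3LYP-D3(BJ)/def2-SVP in the gas phase.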